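What do the drawn structures say before any energy is asked for? The reactant `N[c:4]1[cH:6][cH:7][nH][cH:3]1` is a five-membered ring with one ring nitrogen that carries a hydrogen. C3 and C7 are the two ring carbons bonded to that nitrogen, and each bears one hydrogen. C4 sits next to C3 and carries the amino group; C6 lies between C4 and C7 and bears a hydrogen. With labels the reactant is `N[c:4]1[cH:6][cH:7][nH][cH:3]1`.

The product `N[C:4]1=[CH:6][CH:7]2N[CH:3]12` has one bond that the reactant lacks. C3-C7 forms across the ring, so C3, C7 and the nitrogen now make a three-membered ring, while C3, C4, C6 and C7 make a four-membered one. The two rings share that new bond. In the product drawing C4-C6 is a double bond, and the amino group still stands on C4. Nothing leaves and nothing is added: the step is a rearrangement of one molecule.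

Before a barrier can be quoted, what has to be fixed? From which point is it counted, in which kind of energy, and where were the geometries found? The convention is this: barriers are counted from the minimum at the reactant end of the path; unless something else is named they are given in electronic energy, in the gas phase, at B3LYP-D3(BJ)/def2-SVP.

How high is the saddle point at the geometry's own level? The optimised structures yield a 99.8 kcal/mol barrier in electronic energy above the minimum at the reactant end of the path at B3LYP-D3(BJ)/def2-SVP in the gas phase. And where does the bicyclic product lie? The two end minima give a reaction energy in electronic energy between the minima at the two ends of the path at B3LYP-D3(BJ)/def2-SVP in the gas phase that comes to 71.4 kcal/mol.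

A sceptic then asks how far that barrier depends on the level named beside it. What does the number become when the optimised structures are kept and only the level is exchanged? The calculation finds a 99.4 kcal/mol barrier in electronic energy above the minimum at the reactant end of the path at B3LYP/def2-SVP//B3LYP-D3(BJ)/def2-SVP in the gas phase. As for the difference, in electronic energy in the gas phase, the change from B3LYP-D3(BJ)/def2-SVP to B3LYP/def2-SVP//B3LYP-D3(BJ)/def2-SVP moves the barrier, counted from the minimum at the reactant end of the path, by 0.3 kcal/mol, which counts as about the same.

What of another functional with another basis set? The answer comes to a 99.4 kcal/mol barrier in electronic energy above the minimum at the reactant end of the path at M06-2X/def2-TZVP//B3LYP-D3(BJ)/def2-SVP in the gas phase. Here in electronic energy in the gas phase, the change from B3LYP-D3(BJ)/def2-SVP to M06-2X/def2-TZVP//B3LYP-D3(BJ)/def2-SVP moves the barrier, counted from the minimum at the reactant end of the path, by 0.3 kcal/mol, which counts as about the same. For the product side this level has a reaction energy in electronic energy between the minima at the two ends of the path at M06-2X/def2-TZVP//B3LYP-D3(BJ)/def2-SVP in the gas phase that comes to 65.7 kcal/mol.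

One level remains, and the question is the same. It yields a 97.6 kcal/mol barrier in electronic energy above the minimum at the reactant end of the path at ωB97M-V/def2-TZVP//B3LYP-D3(BJ)/def2-SVP in the gas phase. The end minima at this level give a reaction energy in electronic energy between the minima at the two ends of the path at ωB97M-V/def2-TZVP//B3LYP-D3(BJ)/def2-SVP in the gas phase that comes to 65.5 kcal/mol. Set against the starting value, in electronic energy in the gas phase, the change from B3LYP-D3(BJ)/def2-SVP to ωB97M-V/def2-TZVP//B3LYP-D3(BJ)/def2-SVP lowers the barrier, counted from the minimum at the reactant end of the path, by 2.2 kcal/mol.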